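`C[C@:3]1(F)[CH:7]=[CH:8][O:1]1>>C/[C:3](F)=[CH:7]/[CH:8]=[O:1]`

`C[C@@:3]1(c2c(F)c(F)c(F)c(F)c2F)[CH:7]=[CH:8][O:1]1>>C/[C:3](c1c(F)c(F)c(F)c(F)c1F)=[CH:7]/[CH:8]=[O:1]`

The two reactions shown share their class: either one, taken from left to right as drawn, is a four-electron ring opening of a 2H-oxete.

The one change between the two structures is the group on C3: the fluoro member carries a fluorine atom there, and the pentafluorophenyl member carries a benzene ring with five fluorines, joined to C3 through the ring carbon that bears no fluorine. Left-hand side, both members: a four-membered ring of one oxygen and three carbons. In that ring O1 is bonded to C3 and C8, C3 is bonded to C7, and C7 is double-bonded to C8. C3 also carries a methyl group. Right-hand side, both members: an open-chain unsaturated aldehyde, with C3 double-bonded to C7, C7 singly bonded to C8, and C8 double-bonded to O1. The changes are the same in both reactions. O1-C3 breaks, and the four-membered ring is gone. O1-C8 rises to a double bond. C7-C3 rises to a double bond. C8-C7 drops to a single bond. The right-hand side has no bond between a pair of atoms that were unbonded on the left. The group that differs is bonded directly to an atom whose bonds change, on the left and on the right alike: C3 is an end of both O1-C3 and C7-C3.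

Reactants and products keep the structures optimised at B3LYP-D3(BJ)/def2-SVP, where their harmonic frequencies are computed as well; what is compared throughout is the reaction energy at B3LYP-D3(BJ)/def2-SVP in the gas phase; right-hand side less left-hand side, taken between the reactant and the product, each at its lowest located minimum: that is either member's reaction energy; two reaction energies within 1.0 kcal/mol of each other are too close to call; otherwise the more negative one is named as the lower; a molecule's zero-point-corrected energy takes in, beside the electronic energy, the energy that its harmonic vibrations keep at absolute zero.

For the reaction energy in electronic energy the calculation returns -27.1 kcal/mol for the fluoro member and -29.2 kcal/mol for the pentafluorophenyl member: a difference of 2.1 kcal/mol, and the pentafluorophenyl member lies lower.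

The fluoro member's reaction energy in the zero-point-corrected energy amounts to -27.5 kcal/mol, the pentafluorophenyl member's to -29.6 kcal/mol, so that the pentafluorophenyl member lies 2.1 kcal/mol lower.

The pentafluorophenyl member's reaction energy less the fluoro member's equals the energy of an exchange on paper, in which the pentafluorophenyl member's reaction runs forwards and the fluoro member's backwards.

The step from electronic energy to the zero-point-corrected energy changes the reaction energy of the fluoro member by -0.4 kcal/mol and that of the pentafluorophenyl member by -0.4 kcal/mol: the difference stays at -2.1 kcal/mol, the same to the tenth.

In this class, where 367 pairs of 263 reactions are counted, one reaction energy shifts by 0.5 kcal/mol and a pair's difference by 0.1 kcal/mol (median sizes); in eight pairs out of ten the difference changes by 0.3 kcal/mol at most; a lower member is named in electronic energy in 302 pairs; in the zero-point-corrected energy that member stays lower in 297, gives way in none, and the call is too close in 5; this pair is one of the pairs counted for the class.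

If a further pair from the class is to be judged, the difference in electronic energy serves as the estimate in the zero-point-corrected energy, to within 0.3 kcal/mol eight times out of ten; the ranking is kept in 297 of 302 ranked pairs; a difference changes by 0.1 kcal/mol in the median, a reaction energy on its own shifts by 0.5 kcal/mol: at least twice as much; the accuracy of the harmonic treatment is not what these counts test.

In this pair the difference is the same to the tenth at both settings, within the rule's 0.3 kcal/mol; in electronic energy as in the zero-point-corrected energy, the lower reaction energy belongs to the pentafluorophenyl member.

How often such an estimate holds was counted on some computed cases of the class; for further cases it may hold less often.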